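`C[C:6](C)=[C:1](N)[N:4]=[C:9](N)N`

Question: for this one step, how high is the barrier at each level of theory, and how far does each single-point value stand from the value at the level of the geometry?

The ring of four reacting atoms at the saddle point is C6, C1, N4 and C9, and it belongs to the step `C[C:6](C)=[C:1](N)[N:4]=[C:9](N)N>>C[C:6]1(C)[C:9](N)(N)[N:4]=[C:1]1N`.

Read the drawn reactant along its chain. C6 carries two methyl groups and is doubly bonded to C1. C1 carries an amino group and is joined to N4. N4 is doubly bonded to C9, which carries two amino groups. In the drawn product C6 and C9 are bonded, so the chain has closed to a four-membered ring. The new bond is C9-C6. C1-C6 drops to a single bond, C1-N4 rises to a double bond, and C9-N4 drops to a single bond.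

The saddle point and the minima on both sides were optimised at B3LYP-D3(BJ)/def2-SVP in the gas phase. Every other level is a single point on those geometries, taken here in the order of their names: B3LYP/def2-SVP, then M06-2X/def2-TZVP, then ωB97M-V/def2-TZVP.

What barrier does the level of the geometry give? What do the three single points give for the same saddle point? And what separates the two ends of the path?

Energies are given in electronic energy at B3LYP-D3(BJ)/def2-SVP in the gas phase, unless something else is named, and a barrier is counted from the minimum at the reactant end of the path. For this closure of the ring, the calculation arrives at a barrier of 40.8 kcal/mol in electronic energy above the minimum at the reactant end of the path at B3LYP-D3(BJ)/def2-SVP in the gas phase. The first single point gives a barrier of 41.5 kcal/mol in electronic energy above the minimum at the reactant end of the path at B3LYP/def2-SVP//B3LYP-D3(BJ)/def2-SVP in the gas phase. The next one yields a barrier of 43.4 kcal/mol in electronic energy above the minimum at the reactant end of the path at M06-2X/def2-TZVP//B3LYP-D3(BJ)/def2-SVP in the gas phase. The last single point delivers a barrier of 41.4 kcal/mol in electronic energy above the minimum at the reactant end of the path at ωB97M-V/def2-TZVP//B3LYP-D3(BJ)/def2-SVP in the gas phase.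

Now the two ends of the path, the open chain and the closed ring. The optimised minima give a reaction energy in electronic energy between the minima at the two ends of the path at B3LYP-D3(BJ)/def2-SVP in the gas phase that comes to 16.1 kcal/mol. The first single point gives a reaction energy in electronic energy between the minima at the two ends of the path at B3LYP/def2-SVP//B3LYP-D3(BJ)/def2-SVP in the gas phase that comes to 16.9 kcal/mol. The second brings a reaction energy in electronic energy between the minima at the two ends of the path at M06-2X/def2-TZVP//B3LYP-D3(BJ)/def2-SVP in the gas phase that comes to 13.7 kcal/mol. The third brings a reaction energy in electronic energy between the minima at the two ends of the path at ωB97M-V/def2-TZVP//B3LYP-D3(BJ)/def2-SVP in the gas phase that comes to 10.8 kcal/mol.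

What remains is the size of each shift of the barrier, taken in the same order of levels. Set against B3LYP-D3(BJ)/def2-SVP, B3LYP/def2-SVP//B3LYP-D3(BJ)/def2-SVP moves the barrier, counted from the minimum at the reactant end of the path, by 0.6 kcal/mol, which counts as about the same, both in electronic energy in the gas phase. Next, set against B3LYP-D3(BJ)/def2-SVP, M06-2X/def2-TZVP//B3LYP-D3(BJ)/def2-SVP raises the barrier, counted from the minimum at the reactant end of the path, by 2.5 kcal/mol, both in electronic energy in the gas phase. Last, set against B3LYP-D3(BJ)/def2-SVP, ωB97M-V/def2-TZVP//B3LYP-D3(BJ)/def2-SVP moves the barrier, counted from the minimum at the reactant end of the path, by 0.5 kcal/mol, which counts as about the same, both in electronic energy in the gas phase.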